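`c1cncc([C:3](=[O:6])[CH2:9][B:5]2OCCCO2)c1`

Reading the drawing: C3 carries the carbonyl oxygen O6 and a pyridine ring, and its other neighbour is the methylene C9, which holds boron B5. That boron substituent is a six-membered ring holding two oxygens and three carbons. The whole change as drawn: `c1cncc([C:3](=[O:6])[CH2:9][B:5]2OCCCO2)c1>>c1cncc([C:3]([O:6][B:5]2OCCCO2)=[CH2:9])c1`. So B5-O6 forms, B5-C9 breaks, C3-O6 drops to a single bond and C9-C3 rises to a double bond. The step drawn here, read from left to right, is a 1,3-shift of boron from carbon to oxygen in an alpha-boryl ketone.

The forecaster pictured boron bridged between C9 and O6 in one concerted move. The forecaster reasoned that boron has to detach partly from C9 while the carbonyl oxygen rotates in. It reasoned that the neighbouring carbonyl should help by stabilising negative character on C9. It thought that donation from the two ring oxygens should make the contact between O6 and boron weaker and the barrier higher. The forecaster expected the trade of a boron-carbon bond for a much stronger boron-oxygen bond to drive the step. It expected the new carbon-carbon double bond and carbon-oxygen single bond to make up part of the lost carbonyl double bond. It thought the pyridyl group should temper the energy release slightly. Overall it expected a clearly downhill step.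

For the numbers, what follows is electronic energy at ωB97M-V/def2-TZVP on geometries from B3LYP-D3(BJ)/def2-SVP in the gas phase, with each barrier counted from the reactant at its lowest located minimum, wherever nothing else is named. The climb comes out as a 27.2 kcal/mol barrier at ωB97M-V/def2-TZVP//B3LYP-D3(BJ)/def2-SVP in the gas phase, in electronic energy, above the reactant at its lowest located minimum. The blind forecast of 21.0 kcal/mol for the barrier in electronic energy above the reactant at its lowest located minimum at ωB97M-V/def2-TZVP//B3LYP-D3(BJ)/def2-SVP in the gas phase was 6.2 kcal/mol too low.

Now the kinds of energy. With zero-point energy the step has a 25.6 kcal/mol barrier at ωB97M-V/def2-TZVP//B3LYP-D3(BJ)/def2-SVP in the gas phase, in electronic energy with zero-point energy, above the reactant at its lowest located minimum. Enthalpy brings a 25.3 kcal/mol barrier at ωB97M-V/def2-TZVP//B3LYP-D3(BJ)/def2-SVP in the gas phase, in enthalpy, above the reactant at its lowest located minimum. Free energy brings a 26.4 kcal/mol barrier at ωB97M-V/def2-TZVP//B3LYP-D3(BJ)/def2-SVP in the gas phase, in free energy (harmonic, 1 atm), above the reactant at its lowest located minimum. The treatment after Grimme gives each vibration an entropy between that of a harmonic oscillator and that of a free rotor, closer to the rotor the softer the vibration, while zero-point energy and enthalpy stay harmonic. That treatment yields a 26.0 kcal/mol barrier at ωB97M-V/def2-TZVP//B3LYP-D3(BJ)/def2-SVP in the gas phase, in free energy (low modes after Grimme, 1 atm), above the reactant at its lowest located minimum. The other standard state comes with a 26.4 kcal/mol barrier at ωB97M-V/def2-TZVP//B3LYP-D3(BJ)/def2-SVP in the gas phase, in free energy (harmonic, 1 M), above the reactant at its lowest located minimum and a 26.0 kcal/mol barrier at ωB97M-V/def2-TZVP//B3LYP-D3(BJ)/def2-SVP in the gas phase, in free energy (low modes after Grimme, 1 M), above the reactant at its lowest located minimum.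

Turning to the level of theory, the barrier in electronic energy above the reactant at its lowest located minimum in the gas phase, always with the saddle point and the minima on both sides as optimised at B3LYP-D3(BJ)/def2-SVP, comes to 28.5 kcal/mol at B3LYP-D3(BJ)/def2-SVP, 26.2 kcal/mol at M06-2X/6-31G(d), 31.0 kcal/mol at ωB97X-D/6-311+G(d,p), 28.3 kcal/mol at ωB97X-D/def2-SVP and 27.2 kcal/mol at ωB97M-V/def2-TZVP. Shift by shift, with B3LYP-D3(BJ)/def2-SVP as the reference, M06-2X/6-31G(d)//B3LYP-D3(BJ)/def2-SVP gives a barrier, counted from the reactant at its lowest located minimum, that is 2.3 kcal/mol lower, in electronic energy in the gas phase. Next, with B3LYP-D3(BJ)/def2-SVP as the reference, ωB97X-D/6-311+G(d,p)//B3LYP-D3(BJ)/def2-SVP gives a barrier, counted from the reactant at its lowest located minimum, that is 2.5 kcal/mol higher, in electronic energy in the gas phase. Then, with B3LYP-D3(BJ)/def2-SVP as the reference, ωB97X-D/def2-SVP//B3LYP-D3(BJ)/def2-SVP moves the barrier, counted from the reactant at its lowest located minimum, by no more than 0.2 kcal/mol, in electronic energy in the gas phase: the two values count as about the same.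

Continuum solvent comes last: the barrier, counted from the reactant at its lowest located minimum, rises by 1.1 kcal/mol on the way from the gas phase into a conductor-like polarizable continuum model of acetonitrile, at B3LYP-D3(BJ)/def2-SVP, in electronic energy, and the barrier, counted from the reactant at its lowest located minimum, rises by 1.3 kcal/mol on the way from the gas phase into the SMD (solvation model based on density) continuum model of acetonitrile, at B3LYP-D3(BJ)/def2-SVP, in electronic energy. For the second solvent, the barrier, counted from the reactant at its lowest located minimum, moves by 0.6 kcal/mol on the way from the gas phase into a conductor-like polarizable continuum model of toluene, at B3LYP-D3(BJ)/def2-SVP, in electronic energy: the two values count as about the same, and the barrier, counted from the reactant at its lowest located minimum, moves by 0.9 kcal/mol on the way from the gas phase into the SMD (solvation model based on density) continuum model of toluene, at B3LYP-D3(BJ)/def2-SVP, in electronic energy: the two values count as about the same.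

The step closes on a reaction energy of -9.1 kcal/mol at ωB97M-V/def2-TZVP//B3LYP-D3(BJ)/def2-SVP in the gas phase, in electronic energy, between the minima at the two ends of the path. It also shows a reaction energy of -10.5 kcal/mol at B3LYP-D3(BJ)/def2-SVP in the gas phase, in electronic energy, between the minima at the two ends of the path. The calculation adds a reaction energy of -8.9 kcal/mol at ωB97M-V/def2-TZVP//B3LYP-D3(BJ)/def2-SVP in the gas phase, in electronic energy, between the reactant and the product, each at its lowest located minimum. The blind forecast of -12.0 kcal/mol for the reaction energy in electronic energy between the reactant and the product, each at its lowest located minimum at ωB97M-V/def2-TZVP//B3LYP-D3(BJ)/def2-SVP in the gas phase was 3.1 kcal/mol too low.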